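`c1coc([CH2:4][C:2][Cl:7])c1`

The bond H4-C2 has to be made and the bond H4-C4 has to be broken in the step `c1coc([CH2:4][C:2][Cl:7])c1>>c1coc(/[CH:4]=[CH:2]\[Cl:7])c1`. As drawn, from left to right, this step is a 1,2-shift of hydrogen in a singlet carbene. The reactant holds a furan ring, five atoms of which one is oxygen, with a side chain of two carbons on the ring carbon next to that oxygen. C4, the chain carbon bonded to the ring, is a methylene group carrying H4 and a second hydrogen. C2, the carbene carbon, has two bonds, to C4 and to Cl7. The product is an alkene with the furan ring on C4, and C4-C2 rises to a double bond. In the product C4 bears the ring and one hydrogen, while C2 bears Cl7 and the former H4. The drawing places Cl7 and the furan ring cis to each other across the double bond. One set of geometries, optimised at B3LYP-D3(BJ)/def2-SVP, serves both levels; reaction energies are differences between the reactant and the product, each at its lowest located minimum; the energies are electronic, in the gas phase. This step's reaction energy reads -67.2 kcal/mol at B3LYP-D3(BJ)/def2-SVP and -65.2 kcal/mol at B3LYP-D3(BJ)/def2-TZVP; the shift is +2.0 kcal/mol. In this class, with 117 steps counted, the same change of level shifts the reaction energy by +1.5 kcal/mol in the median, by +0.7 kcal/mol to +2.2 kcal/mol in eight of ten; this step is among those counted and lies inside that span. Given a further step of the class, its reaction energy at B3LYP-D3(BJ)/def2-SVP plus 1.5 kcal/mol stands for the one at B3LYP-D3(BJ)/def2-TZVP; the margin is 0.8 kcal/mol (how far the span above reaches from its median); the margin tells how well the one level can stand in for the other in this class, not how accurate either is. This step by the rule: -67.2 kcal/mol plus 1.5 kcal/mol comes to -65.7 kcal/mol, against -65.2 kcal/mol at B3LYP-D3(BJ)/def2-TZVP, a gap of 0.5 kcal/mol, inside the margin.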